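In `C[Si](C)(C)CO[C:5]([N:8](C)[SiH3:4])=[O:6]>>C[Si](C)(C)CO/[C:5](=[N:8]\C)[O:6][SiH3:4]`, N8 carries a methyl group and Si4, a silicon with three hydrogens, beside the carbonyl carbon C5. The step drawn here, read from left to right, is a 1,3-shift of a silyl group from nitrogen to oxygen.

What is the molecule on the left? `C[N:8]([SiH3:4])[C:5](=[O:6])OC[Si](C)(C)C` is a carbamate: C5 bears its carbonyl oxygen O6, N8 and a second oxygen, and that second oxygen leads through a methylene carbon to a trimethylsilyl group. The molecule holds two silicon atoms: Si4 and the one of the trimethylsilyl group, which bears three methyl groups and the methylene carbon.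

What is the molecule on the right? `C/[N:8]=[C:5](/[O:6][SiH3:4])OC[Si](C)(C)C` is an isomer of it with no carbonyl group: C5 bears N8, O6 and the same second oxygen, and O6 carries Si4.

Which bonds are new and which are gone? Si4-O6 forms and Si4-N8 breaks.

What becomes of the two bonds at C5? N8-C5 rises to a double bond, and C5-O6 drops to a single bond.

How do the four reacting atoms line up? On the left the chain runs Si4, N8, C5, O6; on the right it runs N8, C5, O6, Si4.

Does either side carry a formal charge? Both molecules are neutral as drawn.

The two levels differ in how the energy is computed, not in the structures: the geometries are those of B3LYP-D3(BJ)/def2-SVP; reaction energies are differences between the reactant and the product, each at its lowest located minimum; all energies are electronic energies in the gas phase. At B3LYP/def2-SVP this step's reaction energy is 12.8 kcal/mol; at B3LYP-D3(BJ)/def2-SVP it is 13.3 kcal/mol; the shift is +0.5 kcal/mol. Over 198 counted steps of this class, the median shift is +1.9 kcal/mol and eight of ten fall between +1.0 kcal/mol and +3.6 kcal/mol; among those counted, this step lies under that span. Given a further step of the class, the class's rule gives that step's reaction energy at B3LYP-D3(BJ)/def2-SVP as the one at B3LYP/def2-SVP plus 1.9 kcal/mol, with a margin of 1.7 kcal/mol, that span's farthest reach from its median; the margin is on the shift between the two levels alone, not on how accurate either level is. For this step the rule yields 12.8 kcal/mol plus 1.9 kcal/mol, that is 14.7 kcal/mol; at B3LYP-D3(BJ)/def2-SVP the calculation gives 13.3 kcal/mol, a gap of 1.4 kcal/mol, inside the margin; a step beyond the span's end nearer the median can still lie inside the margin, which is the span's longer side.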